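How much does the barrier of this step differ from one level of theory to another?

Start with the ring of atoms in which the bonds change, and read it from the reaction as drawn: `[CH2:4]=[N+:5]=[N-:7].C[C:2]#[C:9]c1ccccn1>>C[C:2]1=[C:9](c2ccccn2)[N:7]=[N:5][CH2:4]1`. At the saddle point the reacting atoms form a ring of five atoms: C4, N5, N7, C9 and C2. On the left, C4 is the methylene end of the first molecule and N7 is its terminal nitrogen, with N5 between them. In the second molecule, C2 carries the methyl group and C9 carries the pyridine ring. The new bond C4-C2 forms, and the new bond N7-C9 forms in the same step. C4-N5 drops to a single bond. C2-C9 is drawn triple on the left and double on the right. As drawn, from left to right, this step is a 1,3-dipolar cycloaddition of a diazo compound to an alkyne.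

The saddle point and the minima on both sides were optimised at B3LYP-D3(BJ)/def2-SVP, and every other level here is a single point on those structures. How high is the saddle point at the level of the optimisation, and what separates the two sides? From here on, energies are given in electronic energy at B3LYP-D3(BJ)/def2-SVP in the gas phase and a barrier is counted from the separated molecules, unless something else is named. The calculation finds a barrier of 14.5 kcal/mol at B3LYP-D3(BJ)/def2-SVP in the gas phase, in electronic energy, above the separated molecules. For the whole step there is a reaction energy of -57.9 kcal/mol at B3LYP-D3(BJ)/def2-SVP in the gas phase, in electronic energy, between the separate, relaxed molecules of the two sides.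

What happens to these two numbers at the other levels? Take one that keeps the basis set of the optimisation. Here the saddle point stands at a barrier of 13.7 kcal/mol at PBE0-D3(BJ)/def2-SVP//B3LYP-D3(BJ)/def2-SVP in the gas phase, in electronic energy, above the separated molecules. The whole step comes to a reaction energy of -66.7 kcal/mol at PBE0-D3(BJ)/def2-SVP//B3LYP-D3(BJ)/def2-SVP in the gas phase, in electronic energy, between the separate, relaxed molecules of the two sides. Going from B3LYP-D3(BJ)/def2-SVP to PBE0-D3(BJ)/def2-SVP//B3LYP-D3(BJ)/def2-SVP, in electronic energy in the gas phase, moves the barrier, counted from the separated molecules, by 0.8 kcal/mol: the two values count as about the same.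

The next level differs from the optimisation in both functional and basis set. On the same structures it yields a barrier of 17.4 kcal/mol at M06-2X/6-311+G(d,p)//B3LYP-D3(BJ)/def2-SVP in the gas phase, in electronic energy, above the separated molecules. Beside that stands a reaction energy of -56.8 kcal/mol at M06-2X/6-311+G(d,p)//B3LYP-D3(BJ)/def2-SVP in the gas phase, in electronic energy, between the separate, relaxed molecules of the two sides. Going from B3LYP-D3(BJ)/def2-SVP to M06-2X/6-311+G(d,p)//B3LYP-D3(BJ)/def2-SVP, in electronic energy in the gas phase, raises the barrier, counted from the separated molecules, by 2.9 kcal/mol.

Two levels remain, and they share one basis set. One of them returns a barrier of 17.9 kcal/mol at ωB97M-V/def2-TZVP//B3LYP-D3(BJ)/def2-SVP in the gas phase, in electronic energy, above the separated molecules. For the whole step it has a reaction energy of -59.0 kcal/mol at ωB97M-V/def2-TZVP//B3LYP-D3(BJ)/def2-SVP in the gas phase, in electronic energy, between the separate, relaxed molecules of the two sides. Going from B3LYP-D3(BJ)/def2-SVP to ωB97M-V/def2-TZVP//B3LYP-D3(BJ)/def2-SVP, in electronic energy in the gas phase, raises the barrier, counted from the separated molecules, by 3.4 kcal/mol.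

The other one returns a barrier of 19.6 kcal/mol at ωB97X-D/def2-TZVP//B3LYP-D3(BJ)/def2-SVP in the gas phase, in electronic energy, above the separated molecules. Its figure for the whole step is a reaction energy of -57.5 kcal/mol at ωB97X-D/def2-TZVP//B3LYP-D3(BJ)/def2-SVP in the gas phase, in electronic energy, between the separate, relaxed molecules of the two sides. Going from B3LYP-D3(BJ)/def2-SVP to ωB97X-D/def2-TZVP//B3LYP-D3(BJ)/def2-SVP, in electronic energy in the gas phase, raises the barrier, counted from the separated molecules, by 5.1 kcal/mol.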